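In `CN1[CH2:7][C:2](c2cccc(F)c2)=[C:6](C)[CH2:1]1>>Cn1[cH:7][c:2](-c2cccc(F)c2)[c:6](C)[cH:1]1.[H][H]` you have one bond to make, H7-H1, and two to break, H7-C7 and C1-H1. As drawn, from left to right, this step is a loss of dihydrogen from a five-membered ring (a 1,4-elimination across the ring).

What stands on the left? One molecule, a ring built from the nitrogen, C7, C2, C6 and C1, with a methyl group on the nitrogen. And what sits at the reacting atoms? C7 and C1 are ring methylene carbons, each bonded to the nitrogen and each bearing two hydrogens, with H7 on C7 and H1 on C1 as the ones that leave. C2 and C6 share the double bond of the ring. C2 carries a phenyl ring with a fluorine meta to the point of attachment, and C6 carries a methyl group. What stands on the right? Two molecules: dihydrogen and a pyrrole, in which C7 and C1 each bear one hydrogen. How do you draw that pyrrole ring? Write it with alternating bonds: C7-C2 rises to a double bond, C6-C1 rises to a double bond, and C2-C6 drops to a single bond.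

Only the level of the energy changes: the geometries are those of B3LYP-D3(BJ)/def2-SVP; the comparison is of electronic energies in the gas phase; each reaction energy is taken between the separate, relaxed molecules of the two sides. At B3LYP/def2-SVP this step's reaction energy is 3.9 kcal/mol; at B3LYP-D3(BJ)/def2-SVP it is 5.9 kcal/mol, a shift of +2.0 kcal/mol. Among the 210 steps counted for this class, the median shift is +1.7 kcal/mol, with eight of ten between +1.4 kcal/mol and +2.1 kcal/mol; this step is among those counted and lies inside that span. Given a further step of the class, its reaction energy at B3LYP/def2-SVP plus 1.7 kcal/mol stands for the one at B3LYP-D3(BJ)/def2-SVP, give or take 0.4 kcal/mol, as far as that span reaches from the median; what the margin covers is the shift's spread among the counted steps, not the error of either level. This step by the rule: 3.9 kcal/mol plus 1.7 kcal/mol comes to 5.6 kcal/mol; at B3LYP-D3(BJ)/def2-SVP the calculation gives 5.9 kcal/mol, a gap of 0.3 kcal/mol, inside the margin.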